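What changes in this step, atom by atom, and what does its barrier say about a further step?

Take the reaction as drawn: `COC/[N:2]=[CH:4]/[CH:8]=[N+:9]=[N-:5]>>COC[n:2]1[cH:4][cH:8][n:9][n:5]1`. N2 carries a methoxymethyl group, and its neighbour C4 bears one hydrogen, as does C8 next to it. N9 carries a formal plus charge, and the terminal atom N5 a formal minus charge.

The step drawn here, read from left to right, is a ring closure of an alpha-diazoimine to a 1,2,3-triazole.

The reactant is an open chain running N2, C4, C8, N9, N5, with double bonds drawn between N2 and C4, between C8 and N9, and between N9 and N5. The product is a five-membered ring with no formal charges. One new bond forms, N2-N5, between the two ends of the chain. N2-C4 drops to a single bond, and C4-C8 rises to a double bond. In the ring, N2 has three neighbours: C4, N5 and the methylene carbon of the methoxymethyl group.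

A solvent model enters by single points alone, on the geometries optimised in the gas phase; a barrier is counted from the reactant at its lowest located minimum; all barriers rest on electronic energies from B3LYP-D3(BJ)/def2-SVP. This step's barrier stands at 8.8 kcal/mol in a conductor-like polarizable continuum model of acetonitrile and at 8.1 kcal/mol in the SMD (solvation model based on density) continuum model of acetonitrile; that makes a shift of -0.7 kcal/mol. In the class as counted, 92 steps, the shift of the barrier has -0.6 kcal/mol as its median and -0.7 kcal/mol to -0.4 kcal/mol as the span of eight in ten; this step is one of the counted; it lies at the lower edge of that span. Turning to a further step of this class, the barrier in the conductor-like model of acetonitrile less 0.6 kcal/mol serves as the estimate of the one in the SMD model of acetonitrile, plus or minus 0.2 kcal/mol (so far does the span reach from its median); that margin is on the change of model alone. For the step at hand, 8.8 kcal/mol less 0.6 kcal/mol gives 8.2 kcal/mol; computed in the SMD model of acetonitrile, the barrier is 8.1 kcal/mol; the two lie 0.1 kcal/mol apart, inside the margin; with nothing taken off the gap would be 0.7 kcal/mol.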